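Start with the groups around the reacting atoms. In the diene `N#C[C:1]1=[CH:2]CC[CH:9]=[CH:4]1` the cyano group sits on C1, one of the two inner carbons of the diene unit; C4 is the other inner carbon, and the ends C2 and C9 are each joined to a methylene group of the six-membered ring. The partner is `C=C[CH:7]=[O:5]`, where the aldehyde carbon C7 carries a vinyl group and is doubly bonded to O5. In this reaction it is the aldehyde group that adds across the diene, and the vinyl group stays untouched as a side chain.

The product `C=C[C@H:7]1[C@@H:9]2CC[C@@H:2]([C:1](C#N)=[CH:4]2)[O:5]1` tells what has to happen. C9-C7 forms and C2-O5 forms, so an oxygen bridge spans the old ring. C4-C1 rises to a double bond, which leaves the cyano group on an alkene carbon. C9-C4 drops to a single bond, C1-C2 drops to a single bond, and C7-O5 drops to a single bond. At the saddle point the reacting atoms form a ring of six atoms, and the approach is endo.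

The saddle point and the minima on both sides were optimised at B3LYP-D3(BJ)/def2-SVP; every other level is a single point on those geometries. How high is the barrier at the geometry's own level? What does each of the other levels give for it? And by how much does each differ from the starting value?

A word on bookkeeping comes before any energy: what follows is electronic energy at B3LYP-D3(BJ)/def2-SVP in the gas phase wherever nothing else is named, with each barrier counted from the separated molecules. For the climb to the saddle point the calculation finds an 18.5 kcal/mol barrier in electronic energy above the separated molecules at B3LYP-D3(BJ)/def2-SVP in the gas phase. The same recipe with the dispersion term left out yields a 26.9 kcal/mol barrier in electronic energy above the separated molecules at B3LYP/def2-SVP//B3LYP-D3(BJ)/def2-SVP in the gas phase. Next in the list comes a 22.6 kcal/mol barrier in electronic energy above the separated molecules at B3LYP-D3(BJ)/def2-TZVP//B3LYP-D3(BJ)/def2-SVP in the gas phase. Then come a 22.8 kcal/mol barrier in electronic energy above the separated molecules at M06-2X/6-311+G(d,p)//B3LYP-D3(BJ)/def2-SVP in the gas phase and a 23.8 kcal/mol barrier in electronic energy above the separated molecules at M06-2X/def2-TZVP//B3LYP-D3(BJ)/def2-SVP in the gas phase. The remaining single point returns a 26.5 kcal/mol barrier in electronic energy above the separated molecules at ωB97X-D/def2-TZVP//B3LYP-D3(BJ)/def2-SVP in the gas phase.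

The energy of the reaction itself is a separate matter. At the geometry's own level the computed value is a -16.7 kcal/mol reaction energy in electronic energy between the separate, relaxed molecules of the two sides at B3LYP-D3(BJ)/def2-SVP in the gas phase. A second value to set beside it is a -18.7 kcal/mol reaction energy in electronic energy between the separate, relaxed molecules of the two sides at M06-2X/6-311+G(d,p)//B3LYP-D3(BJ)/def2-SVP in the gas phase.

Now the shifts of the barrier, in the same order. Going from B3LYP-D3(BJ)/def2-SVP to B3LYP/def2-SVP//B3LYP-D3(BJ)/def2-SVP, in electronic energy in the gas phase, raises the barrier, counted from the separated molecules, by 8.4 kcal/mol. Going from B3LYP-D3(BJ)/def2-SVP to B3LYP-D3(BJ)/def2-TZVP//B3LYP-D3(BJ)/def2-SVP, in electronic energy in the gas phase, raises the barrier, counted from the separated molecules, by 4.1 kcal/mol. Going from B3LYP-D3(BJ)/def2-SVP to M06-2X/6-311+G(d,p)//B3LYP-D3(BJ)/def2-SVP, in electronic energy in the gas phase, raises the barrier, counted from the separated molecules, by 4.3 kcal/mol. Going from B3LYP-D3(BJ)/def2-SVP to M06-2X/def2-TZVP//B3LYP-D3(BJ)/def2-SVP, in electronic energy in the gas phase, raises the barrier, counted from the separated molecules, by 5.3 kcal/mol. Going from B3LYP-D3(BJ)/def2-SVP to ωB97X-D/def2-TZVP//B3LYP-D3(BJ)/def2-SVP, in electronic energy in the gas phase, raises the barrier, counted from the separated molecules, by 8.0 kcal/mol.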